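The bonds to be made in `O=Cc1cccc([C:1]#[N+:3][S-:7])c1.Cl[C:2]#[CH:5]>>O=Cc1cccc(-[c:1]2[n:3][s:7][c:2](Cl)[cH:5]2)c1` are C1-C5 and S7-C2, and none is broken outright: C1-N3 and C5-C2, each drawn triple in the reactants, are each drawn double in the product. The step drawn here, read from left to right, is a 1,3-dipolar cycloaddition of a nitrile sulfide to an alkyne.

The nitrile sulfide `O=Cc1cccc([C:1]#[N+:3][S-:7])c1` is built on a benzene ring that carries two groups in a meta relation. One of them is a formyl group, whose carbon and oxygen bear no labels; its carbon-oxygen double bond is the same on both sides of the arrow. The other group is a chain of three atoms. C1 is attached to a ring carbon and triply bonded to N3. N3 carries a formal positive charge and is also bonded to S7, which carries a formal negative charge and has N3 as its one neighbour. The chain therefore has C1 and S7 as its two termini.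

The alkyne `[CH:5]#[C:2]Cl` is a molecule of two carbons joined by a triple bond: C2 bears chlorine and C5 bears hydrogen. Each of these substituents stays on its carbon as drawn.

The pairing in the drawn reaction is specific. C1 meets C5, the carbon with the hydrogen, and S7 meets C2, the carbon with the chlorine.

In the product `O=Cc1cccc(-[c:1]2[cH:5][c:2](Cl)[s:7][n:3]2)c1`, what is new is a ring of five atoms, an isothiazole made up of C1, N3, S7, C2 and C5, and the formal charges are gone. C1 now bears the formyl-substituted benzene ring, C2 bears chlorine and is bonded to S7, and C5 bears hydrogen and links C1 to C2.

Both barriers count from the separated molecules, at B3LYP-D3(BJ)/def2-SVP in the gas phase, with geometries and harmonic frequencies of that level; in this class two molecules meet at the saddle point. Vibrations keep half a quantum each even at absolute zero: the zero-point energy; its change on the way to the saddle point goes into the barrier. A correction of +0.2 kcal/mol leads from 8.3 kcal/mol in electronic energy to 8.5 kcal/mol with zero-point energy. Over 337 counted reactions of the class: a median of +0.5 kcal/mol, +0.3 kcal/mol to +0.8 kcal/mol for four in five. Among these reactions a correction of +0.5 kcal/mol brought the electronic barrier to the one with zero-point energy, within a margin of 0.3 kcal/mol, in at least four cases in five. This reaction's own sum, 8.8 kcal/mol, misses the computed 8.5 kcal/mol by 0.3 kcal/mol: inside the margin.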